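`Clc1ccc(/[CH:9]=[S+:4]/[O-:3])cc1.CS[C:1]#[CH:5]`

On the alkyne, the carbon C1 carries the group that varies, while the terminal carbon C5 carries hydrogen. The partner is the same in both reactions: `Clc1ccc(/[CH:9]=[S+:4]/[O-:3])cc1`, in which C9 bears the chlorinated aryl ring and a double bond to S4, and S4 bears O3. In the methylthio member the alkyne is `CS[C:1]#[CH:5]`, and the reaction as drawn is `Clc1ccc(/[CH:9]=[S+:4]/[O-:3])cc1.CS[C:1]#[CH:5]>>CS[C:1]1=[CH:5][O:3][S:4][C@H:9]1c1ccc(Cl)cc1`. In the trifluoromethyl member the alkyne is `FC(F)(F)[C:1]#[CH:5]`, and the reaction as drawn is `Clc1ccc(/[CH:9]=[S+:4]/[O-:3])cc1.FC(F)(F)[C:1]#[CH:5]>>FC(F)(F)[C:1]1=[CH:5][O:3][S:4][C@@H:9]1c1ccc(Cl)cc1`. Two bonds form in each, C9-C1 and O3-C5, and these close a five-membered ring of C1, C5, O3, S4 and C9. The one change in structure therefore sits directly on an atom that gains a bond.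

The forecaster reasoned that O3 is the nucleophilic end of the partner. A trifluoromethyl group should pull electron density out of the triple bond and should make C5 more electrophilic. A methylthio group would do the opposite and would leave the triple bond less willing to accept the oxygen. Its lone pair would also push into the region where the new bond to C9 must form. The forecaster expected the trifluoromethyl member to have the lower barrier and put a figure on the gap between the two members.

The level is ωB97M-V/def2-TZVP//B3LYP-D3(BJ)/def2-SVP in the gas phase and the energies are given in electronic energy, unless something else is named; a barrier is counted from the separated molecules. The blind forecast that the trifluoromethyl member would have the lower barrier holds: the barrier in electronic energy above the separated molecules at ωB97M-V/def2-TZVP//B3LYP-D3(BJ)/def2-SVP in the gas phase for the trifluoromethyl member, 14.4 kcal/mol, is lower than that for the methylthio member, 16.8 kcal/mol. On the size of the gap, the blind forecast of 3.0 kcal/mol for the gap by which the trifluoromethyl member would lie below the other, both barriers taken in electronic energy above the separated molecules at ωB97M-V/def2-TZVP//B3LYP-D3(BJ)/def2-SVP in the gas phase, came out 0.6 kcal/mol too large, which counts as a hit. In the calculation, the barrier in electronic energy above the separated molecules at ωB97M-V/def2-TZVP//B3LYP-D3(BJ)/def2-SVP in the gas phase of the methylthio member lies 2.4 kcal/mol above that of the trifluoromethyl member. A second pair of barriers stands beside these: the barrier in electronic energy above the separated molecules at B3LYP-D3(BJ)/def2-SVP in the gas phase for the trifluoromethyl member, 4.4 kcal/mol, is lower than that for the methylthio member, 6.8 kcal/mol.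

The next place to look is the transition state of each member. The bond orders are of Wiberg's kind, in the IAO basis and the charges are IAO charges, at B3LYP-D3(BJ)/def2-SVP. At each transition state the reacting atoms form a ring of five atoms. Two new bonds are in the making there, C9-C1 at the atom that bears the varied group and O3-C5 at its neighbour. How far has each of them come? In the methylthio member, O3-C5 and C9-C1 are about equally far along at the transition state of the methylthio member. In the trifluoromethyl member, O3-C5 and C9-C1 are about equally far along at the transition state of the trifluoromethyl member. As for the place on the path, the transition state is early in both members. Across the pair, the two members are about the same in the share of its change in bond order that C9-C1 has made, the share of its change in bond order that O3-C5 has made, the charge on C9 and the charge on O3, all at the transition state.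

The step ends in the ring product, `CSC1=COS[C@H]1c1ccc(Cl)cc1` for the methylthio member and `FC(F)(F)C1=COS[C@@H]1c1ccc(Cl)cc1` for the trifluoromethyl member. For the whole step, the reaction energy in electronic energy between the separate, relaxed molecules of the two sides at ωB97M-V/def2-TZVP//B3LYP-D3(BJ)/def2-SVP in the gas phase for the methylthio member, -53.6 kcal/mol, is higher than that for the trifluoromethyl member, -59.5 kcal/mol.

That leaves the two alkyne carbons at the transition state. The varied group stands on C1. On this atom, the charge on C1 at the transition state of the methylthio member, -0.26 e, is more negative than that at the transition state of the trifluoromethyl member, -0.17 e. Its neighbour C5 is the atom that receives O3. At C5, the charge on C5 at the transition state of the trifluoromethyl member, -0.06 e, is more positive than that at the transition state of the methylthio member, -0.15 e. Does the charge on C5 go along with the barrier here?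

In this pair the lower barrier in electronic energy above the separated molecules at ωB97M-V/def2-TZVP//B3LYP-D3(BJ)/def2-SVP in the gas phase goes with the less negative charge on C5 at the transition state.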